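`O=[C:1](O)[C@@H:9](O)[CH2:2]O`

Let us start with the bonds. C9-C1 breaks, C2-H2 breaks, and C1-H2 forms; C9-C2, drawn single in the reactant, rises to a double bond in the product. The whole change, written out with labels, is `O=[C:1](O)[C@@H:9](O)[CH2:2]O>>O/[CH:2]=[CH:9]\O.O=[CH:1]O`.

What do the structures tell us? In `O=[C:1](O)[C@@H:9](O)[CH2:2]O` the carboxyl carbon C1 hangs on C9, which carries a hydroxyl group, and C9 is joined to C2, which carries the other hydroxyl group and H2. The hydrogen leaves C2 and ends up on C1, while C1 lets go of C9. Out come two molecules: the enediol `O/[CH:2]=[CH:9]\O` and the acid `O=[CH:1]O`. The reacting atoms are C1, C9, C2 and H2, and at the saddle point they form a ring of four atoms.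

Now we need energies, and with them a convention: barriers are counted from the minimum at the reactant end of the path; unless something else is named they are given in electronic energy, in the gas phase, at B3LYP-D3(BJ)/def2-SVP. The saddle point and the minima on both sides are optimised at that level, and the other levels are single points on those geometries.

Two questions are open. What does the dispersion term do to the height of this saddle point? And what does the change of level do to it?

We take the dispersion term to begin with: at B3LYP-D3(BJ)/def2-SVP, in electronic energy, the D3(BJ) dispersion term moves the barrier, counted from the minimum at the reactant end of the path, by 0.5 kcal/mol, which counts as about the same. Then comes the other level on our board: going from B3LYP-D3(BJ)/def2-SVP to M06-2X/def2-TZVP//B3LYP-D3(BJ)/def2-SVP, in electronic energy in the gas phase, raises the barrier, counted from the minimum at the reactant end of the path, by 5.8 kcal/mol.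

With the shifts written down, how high is the barrier itself at each of the three levels? In the calculation, on the geometries optimised at B3LYP-D3(BJ)/def2-SVP, the saddle point's and those of the minima on both sides, the barrier in electronic energy above the minimum at the reactant end of the path in the gas phase comes to 77.2 kcal/mol at B3LYP-D3(BJ)/def2-SVP, 77.7 kcal/mol at B3LYP/def2-SVP and 83.0 kcal/mol at M06-2X/def2-TZVP.

That leaves the two ends of the path. For the geometry's own level we write a reaction energy of 17.7 kcal/mol in electronic energy between the minima at the two ends of the path at B3LYP-D3(BJ)/def2-SVP in the gas phase. Beside it goes a reaction energy of 16.9 kcal/mol in electronic energy between the minima at the two ends of the path at B3LYP/def2-SVP//B3LYP-D3(BJ)/def2-SVP in the gas phase. The third entry on the board is a reaction energy of 20.6 kcal/mol in electronic energy between the minima at the two ends of the path at M06-2X/def2-TZVP//B3LYP-D3(BJ)/def2-SVP in the gas phase.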